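Question: for the step `c1ccc(C(c2ccccc2)[S@H+:6][SiH2-:8])cc1>>c1ccc(C(c2ccccc2)[S:6][SiH3:8])cc1`, how high is the barrier, what is the reaction energy, and how far do these numbers differ from level to level on a single set of optimised structures?

The bond to be made is Si8-H6 and the bond to be broken is S6-H6. In the reactant, S6 carries a formal positive charge and Si8 a formal negative charge; S6 is bonded to H6, to Si8 and to the carbon that bears the two phenyl rings. Si8 holds two hydrogens in the reactant and three in the product, where both formal charges are gone and S6 has two neighbours. As drawn, from left to right, this step is a shift of a hydrogen from sulfur to silicon in the Lewis adduct of a silylene with a single thiol molecule, the second half of the insertion into the S-H bond, computed in the gas phase.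

The saddle point and the minima on both sides were optimised at B3LYP-D3(BJ)/def2-SVP, and every other level below is a single point on those geometries. How high is the saddle point above the reactant, and how much energy separates the two ends of the path? Unless something else is named, an energy here is an electronic energy at B3LYP-D3(BJ)/def2-SVP in the gas phase and a barrier is counted from the reactant at its lowest located minimum. The calculation gives a barrier of 16.0 kcal/mol at B3LYP-D3(BJ)/def2-SVP in the gas phase, in electronic energy, above the reactant at its lowest located minimum. For the whole step it finds a reaction energy of -43.6 kcal/mol at B3LYP-D3(BJ)/def2-SVP in the gas phase, in electronic energy, between the reactant and the product, each at its lowest located minimum.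

What does another functional give on the same basis set? The first single point, PBE0-D3(BJ)/def2-SVP, yields a barrier of 15.4 kcal/mol at PBE0-D3(BJ)/def2-SVP//B3LYP-D3(BJ)/def2-SVP in the gas phase, in electronic energy, above the reactant at its lowest located minimum. Between the two ends of the path it yields a reaction energy of -44.7 kcal/mol at PBE0-D3(BJ)/def2-SVP//B3LYP-D3(BJ)/def2-SVP in the gas phase, in electronic energy, between the reactant and the product, each at its lowest located minimum. Set against B3LYP-D3(BJ)/def2-SVP, PBE0-D3(BJ)/def2-SVP//B3LYP-D3(BJ)/def2-SVP moves the barrier, counted from the reactant at its lowest located minimum, by 0.6 kcal/mol: the two values count as about the same; both barriers are in electronic energy in the gas phase.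

Next come two levels that share one functional and differ in basis set. The first of this pair returns a barrier of 19.7 kcal/mol at M06-2X/6-31G(d)//B3LYP-D3(BJ)/def2-SVP in the gas phase, in electronic energy, above the reactant at its lowest located minimum. For the whole step it returns a reaction energy of -46.6 kcal/mol at M06-2X/6-31G(d)//B3LYP-D3(BJ)/def2-SVP in the gas phase, in electronic energy, between the reactant and the product, each at its lowest located minimum. Set against B3LYP-D3(BJ)/def2-SVP, M06-2X/6-31G(d)//B3LYP-D3(BJ)/def2-SVP raises the barrier, counted from the reactant at its lowest located minimum, by 3.7 kcal/mol; both barriers are in electronic energy in the gas phase. The second of the pair returns a barrier of 18.6 kcal/mol at M06-2X/def2-TZVP//B3LYP-D3(BJ)/def2-SVP in the gas phase, in electronic energy, above the reactant at its lowest located minimum. Its figure for the whole step is a reaction energy of -45.6 kcal/mol at M06-2X/def2-TZVP//B3LYP-D3(BJ)/def2-SVP in the gas phase, in electronic energy, between the reactant and the product, each at its lowest located minimum. Set against B3LYP-D3(BJ)/def2-SVP, M06-2X/def2-TZVP//B3LYP-D3(BJ)/def2-SVP raises the barrier, counted from the reactant at its lowest located minimum, by 2.6 kcal/mol; both barriers are in electronic energy in the gas phase.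

What remains is one further functional on the basis set just used. This single point delivers a barrier of 18.9 kcal/mol at ωB97X-D/def2-TZVP//B3LYP-D3(BJ)/def2-SVP in the gas phase, in electronic energy, above the reactant at its lowest located minimum. Between reactant and product it delivers a reaction energy of -46.1 kcal/mol at ωB97X-D/def2-TZVP//B3LYP-D3(BJ)/def2-SVP in the gas phase, in electronic energy, between the reactant and the product, each at its lowest located minimum. Set against B3LYP-D3(BJ)/def2-SVP, ωB97X-D/def2-TZVP//B3LYP-D3(BJ)/def2-SVP raises the barrier, counted from the reactant at its lowest located minimum, by 2.9 kcal/mol; both barriers are in electronic energy in the gas phase.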